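`COC[C:7]([CH-:9][N+:6](C)=[CH2:4])=[C:8](C)[CH3:1]`

How far has H1 travelled from C1 towards C4 by the time this step reaches its saddle point? Let us put the drawing on the board: `COC[C:7]([CH-:9][N+:6](C)=[CH2:4])=[C:8](C)[CH3:1]>>COC/[C:7](=[CH:9]/[N:6](C)[CH3:4])[C:8](C)=[CH2:1]`. The step drawn here, read from left to right, is a [1,6] shift of hydrogen from a methyl group, cis to the dipole on the far carbon of the vinyl group, to the methylene end of a vinyl azomethine ylide, giving an N-methyl-1-aminodiene.

We begin with the left side. C1 is a methyl carbon on C8, and C8 carries a second methyl group. C8 is doubly bonded to C7, which bears the methoxymethyl group and is joined to C9. C9 carries the formal negative charge. Its neighbour N6 carries the formal positive charge, has a methyl group of its own, and is doubly bonded to the methylene carbon C4. Two bonds change outright: H1-C4 forms and H1-C1 breaks. The chain between them reorganises as well: C1-C8 rises to a double bond, C8-C7 drops to a single bond, C7-C9 rises to a double bond, and N6-C4 drops to a single bond. The drawn product carries no formal charges.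

Let us begin with distances. On the left we have H1-C1 at 1.12 Å at the reactant end of the path, and on the right H1-C4 at 1.11 Å at the product end of the path. The optimised saddle point has 1.54 Å for H1-C4 and 1.27 Å for H1-C1 at the transition state.

Distances between different pairs of atoms need a common measure, and here by bond order is meant the Wiberg bond order in the IAO basis, by charge the IAO charge, at B3LYP-D3(BJ)/def2-SVP. Has one of the two bonds come further than the other? The saddle point shows a bond order of 0.34 for H1-C4 at the transition state and a bond order of 0.60 for H1-C1. In terms of progress, H1-C4 has made 33% of its change in bond order, and H1-C1 has made 34% of its change in bond order. H1-C1 and H1-C4 are about equally far along at the transition state, and the step has a synchronicity of 0.98 at the transition state.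

What about the chain? Around C8 we find a bond order of 1.26 for C1-C8 at the transition state and a bond order of 1.42 for C8-C7. Towards the nitrogen we find a bond order of 1.36 for C7-C9 and a bond order of 1.22 for N6-C4.

Where does this point lie between the two ends? The transition state is early, and the path has a single stage.

Does H1 take on charge as it crosses? The calculation has H1 with a charge of 0.13 e at the reactant end of the path and H1 with a charge of 0.14 e at the transition state.

Now for the height of the climb. What follows is electronic energy at PBE0-D3(BJ)/def2-SVP on geometries from B3LYP-D3(BJ)/def2-SVP in the gas phase, with each barrier counted from the minimum at the reactant end of the path, wherever nothing else is named. On that footing the step has a 2.0 kcal/mol barrier at PBE0-D3(BJ)/def2-SVP//B3LYP-D3(BJ)/def2-SVP in the gas phase, in electronic energy, above the minimum at the reactant end of the path.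

What does a change of method do to that height? Level after level on the same structures (the saddle point and the minima on both sides, from B3LYP-D3(BJ)/def2-SVP), the barrier in electronic energy above the minimum at the reactant end of the path in the gas phase reads 3.5 kcal/mol at B3LYP-D3(BJ)/def2-SVP, 6.8 kcal/mol at M06-2X/6-311+G(d,p), 4.1 kcal/mol at PBE0-D3(BJ)/def2-TZVP, 5.8 kcal/mol at ωB97X-D/6-311+G(d,p) and 2.0 kcal/mol at PBE0-D3(BJ)/def2-SVP.

And a continuum around a reactant drawn with separated charges? At B3LYP-D3(BJ)/def2-SVP, in electronic energy, the SMD (solvation model based on density) continuum model of acetonitrile in place of the gas phase moves the barrier, counted from the reactant at its lowest located minimum, by 0.3 kcal/mol: the two values count as about the same.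

Where does the step end? The path closes with a -23.5 kcal/mol reaction energy at PBE0-D3(BJ)/def2-SVP//B3LYP-D3(BJ)/def2-SVP in the gas phase, in electronic energy, between the minima at the two ends of the path.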